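What can be read off the drawing before any number is asked for? The reactant `C[C:1]1=[C:6](C)CN[CH:4]=[N:8]1` is a six-membered ring. C1 and C6 are joined by a double bond, and each of them bears a methyl group. C6 also carries the ring methylene, which leads on to the amine nitrogen, and that nitrogen sits on C4. C4 has one hydrogen and is doubly bonded to N8, which in turn is bonded to C1. So C6, C1, N8 and C4 make a chain of four atoms with a double bond at each end.

In the product `C[C:1]1=[N:8][CH:4]2NC[C:6]21C` the two ends of that chain are joined. C6-C4 forms. C1-C6 drops to a single bond, C1-N8 rises to a double bond, and C4-N8 drops to a single bond. The reacting atoms form a ring of four atoms at the transition state.

What would one make of this with the structures alone? The forecaster reasoned that the closure gives up the conjugation of the two double bonds and builds small fused rings, so that the step should cost much energy. It reasoned that the chain ends, tied into a ring, could not twist in the way such a closure would want, and that this should push the barrier up further. It expected a transition state close to the product in shape, because the step should run against the energy. The forecaster pictured the new bond and the shift of the double bond as a single motion, and it expected no second event on the way.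

Before any point of the path means anything, two conventions have to be known. On energies: unless something else is named, an energy here is an electronic energy at B3LYP-D3(BJ)/def2-SVP in the gas phase, and a barrier is counted from the minimum at the reactant end of the path. On bonding: bond orders are Wiberg bond orders in the IAO basis and charges are IAO charges.

Where do C6 and C4 stand at the start of the stretch, and what has been paid by then? In the calculation, at 1% of the stretch of the path in which the bonds change the electronic energy at B3LYP-D3(BJ)/def2-SVP in the gas phase is 64.6 kcal/mol above the minimum at the reactant end of the path, with C6-C4 at 2.29 Å (bond order 0.12).

How high is the top? The path passes over a barrier of 69.1 kcal/mol in electronic energy above the minimum at the reactant end of the path at B3LYP-D3(BJ)/def2-SVP in the gas phase. On the same geometries a second method yields a barrier of 65.0 kcal/mol in electronic energy above the minimum at the reactant end of the path at ωB97M-V/def2-TZVP//B3LYP-D3(BJ)/def2-SVP in the gas phase. Against that height, the blind forecast of 55.0 kcal/mol for the barrier in electronic energy above the minimum at the reactant end of the path at B3LYP-D3(BJ)/def2-SVP in the gas phase was 14.1 kcal/mol too low.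

Where along the stretch does that top lie? The computed path answers that the transition state comes at 30% of the stretch of the path in which the bonds change. As to its position, the blind forecast that the transition state would be late does not hold: judged by how far the bond changes have come, the transition state is central.

What remains to check is the new bond on the product side of the top. There, at 76% of the stretch of the path in which the bonds change the electronic energy at B3LYP-D3(BJ)/def2-SVP in the gas phase is 60.1 kcal/mol above the minimum at the reactant end of the path, with C6-C4 at 1.72 Å (bond order 0.85).

Does anything interrupt the course between the two ends? The blind forecast that the path would run in one stage holds: along the path the bonds change in one stage.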